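What did the forecaster think first on seeing `C=CC[N+:2](=[CH2:3])[O-:9].C1C[CH:6]=[CH:8]1>>C=CC[N:2]1[CH2:3][C@@H:8]2CC[C@@H:6]2[O:9]1`? The forecaster pictured the dipole adding across the ring double bond in a single event.

As drawn, from left to right, this step is a 1,3-dipolar cycloaddition of a nitrone to an alkene. Partner A is `C=CC[N+:2](=[CH2:3])[O-:9]`, which bears N2, C3 and O9, and partner B is `[CH:6]1=[CH:8]CC1`, which bears C6 and C8.

What do the structures themselves show? In partner A, C3 is doubly bonded to N2, and N2 carries the positive formal charge, an allyl group and O9, which bears the negative formal charge. Partner B is a four-membered ring in which C6 and C8 share the double bond. As drawn, C3-C8 and O9-C6 form, while C3-N2 and C8-C6 each drop to a single bond. The new ring holds N2, C3, C8, C6 and O9, five atoms, and it shares C8 and C6 with the four-membered ring.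

What would separate the two forming distances? The forecaster reasoned that neither end of the dipole had a strong electronic reason to lead. It still expected C3-C8 to be the shorter of the two at the saddle point. The forecaster argued that C3 was the softer end and mistook it for the more nucleophilic end, which in a nitrone is the oxygen, while it thought O9 more electronegative and hemmed in by its lone pairs. The forecaster judged both values from typical distances for such additions.

How high should the barrier be? The forecaster reasoned that the four-membered ring should ease the climb since its alkene carbons would move toward tetrahedral geometry. It judged the allyl group on N2 a spectator. It pictured a bare nitrone meeting a moderately activated alkene and reasoned from that to a figure above the complex of the two partners.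

Where should the saddle point lie along the path? The forecaster concluded that a strongly exothermic step with such an alkene should be early, with both forming bonds still long.

Now the calculation. How many stages does the path have? The path runs in one stage.

What is the carbon-carbon distance at the saddle point? The calculation has C3-C8 at 2.17 Å at the transition state, against C3-C8 at 1.53 Å at the product end of the path. The blind forecast of 2.18 Å for C3-C8 at the transition state turned out 0.01 Å too long, which counts as a hit.

And the carbon-oxygen distance? The optimised structure has O9-C6 at 2.16 Å, against O9-C6 at 1.42 Å at the product end of the path. The blind forecast of 2.30 Å for O9-C6 at the transition state turned out 0.14 Å too long, which counts as a hit.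

Distances alone leave open how much bonding has developed, and answering that requires a defined measure. The bond orders are of Wiberg's kind, in the IAO basis and the charges are IAO charges, at B3LYP-D3(BJ)/def2-SVP. The new contacts show a C3-C8 bond order of 0.39 at the transition state and an O9-C6 bond order of 0.32. The remaining ring bonds show a C3-N2 bond order of 1.37, a C8-C6 bond order of 1.50 and an N2-O9 bond order of 1.22.

How far along is each new bond on its own scale? C3-C8 stands at 39% of its change in bond order, and O9-C6 stands at 33% of its change in bond order. On average the two forming bonds stand at 36% of their change in bond order, with a synchronicity of 0.92 at the transition state. The blind forecast that the transition state would be early holds: this is an early transition state.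

Has charge passed between the partners? The computed structure holds a net charge of -0.01 e on partner A at the transition state and a net charge of 0.01 e on partner B at the transition state. On the orbital side, the gap from the HOMO of partner A to the LUMO of partner B at B3LYP-D3(BJ)/def2-SVP, 6.5 eV, is larger than the gap from the HOMO of partner B to the LUMO of partner A at B3LYP-D3(BJ)/def2-SVP, 6.1 eV.

Energies come next, and their convention has to be fixed first. Unless the sentence names something else, read every energy as electronic energy at ωB97M-V/def2-TZVP on geometries from B3LYP-D3(BJ)/def2-SVP in the gas phase and every barrier as measured from the complex of the two partners.

What does it cost to bend each partner into its shape at the saddle point? The electronic distortion energy of partner A at B3LYP-D3(BJ)/def2-SVP in the gas phase, 13.7 kcal/mol, is larger than that of partner B, 8.7 kcal/mol. What stands against that cost? The distorted pair has an electronic interaction energy of -13.5 kcal/mol between the two distorted partners at the transition state at B3LYP-D3(BJ)/def2-SVP in the gas phase.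

Where does the path end? The step closes with a -37.7 kcal/mol reaction energy at ωB97M-V/def2-TZVP//B3LYP-D3(BJ)/def2-SVP in the gas phase, in electronic energy, between the minima at the two ends of the path.

How high is the pass itself? First comes a barrier of 9.0 kcal/mol at B3LYP-D3(BJ)/def2-SVP in the gas phase, in electronic energy, above the separated molecules. Then comes a barrier of 16.7 kcal/mol at ωB97M-V/def2-TZVP//B3LYP-D3(BJ)/def2-SVP in the gas phase, in electronic energy, above the complex of the two partners. The blind forecast of 14.5 kcal/mol for the barrier in electronic energy above the complex of the two partners at ωB97M-V/def2-TZVP//B3LYP-D3(BJ)/def2-SVP in the gas phase turned out 2.2 kcal/mol too low. The path computed for this step runs through the endo saddle point.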